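If all I have is the drawing of this step, how do I reason toward its barrier and its transition state?

Let us follow someone who stood where you stand. A forecaster was shown the structures, the bonds that change, the level, the medium and what was asked, and it could see no number of the calculation. Here is the step as it saw it: `CO[C@:2]12[CH:8]=[CH:11][C@H:1]([C:5](=O)[O:7]1)[C:3](C(C)=O)=[CH:4]2>>CO[c:2]1[cH:8][cH:11][cH:1][c:3](C(C)=O)[cH:4]1.O=[C:5]=[O:7]`. As drawn, from left to right, this step is a retro-Diels-Alder loss of carbon dioxide from the bicyclic adduct of a 2-pyrone and an alkyne.

Read the drawing atom by atom. The reactant holds a six-membered ring of carbon atoms, and a bridge spans two of them. The bridge consists of C5, which carries a carbonyl oxygen, and O7, and these two atoms are bonded to each other. C5 is attached to C1, a methine carbon that also touches C3 and C11. O7 is attached to C2, and C2 also bears the methoxy group. The acetyl group stands on C3. Two bonds break, C1-C5 and C2-O7, and the bridge leaves as carbon dioxide. The six-membered ring remains as the benzene ring of the product, with the methoxy and acetyl groups still on it.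

From the structures the forecaster reasoned that one motion would release a very stable small gas molecule and create an aromatic ring. It expected a large driving force. It judged that a strongly exothermic change should have an early transition state. The breaking bonds should then be only moderately stretched. It expected a barrier lower than the same loss without a new aromatic ring would demand. Next came the substituents. The forecaster argued that positive character would develop on C2 as C2-O7 lengthened. Lone-pair donation from the methoxy oxygen should stabilize that character. Negative character on O7 should spread over the forming carbon dioxide. The forecaster thought the acetyl group on C3 would make C1-C5 break more reluctantly. It expected the carbon-oxygen distance to be stretched noticeably more than the carbon-carbon distance.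

Now take the calculation, beginning with the geometry. The reactant has a C1-C5 distance of 1.55 Å at the reactant end of the path and a C2-O7 distance of 1.49 Å. The transition state is a saddle point with a single imaginary frequency of 374i cm-1. For the carbon-carbon bond of the bridge, the optimised structure has a C1-C5 distance of 1.65 Å at the transition state; the forecast of 2.10 Å for C1-C5 is 0.45 Å longer than the calculated value. On the oxygen side stands a C2-O7 distance of 1.89 Å, and the forecast of 2.30 Å for C2-O7 is 0.41 Å longer than the calculated value.

A distance alone leaves open how much of each bond remains, and bond orders speak to that. The bond orders are of Wiberg's kind, in the IAO basis and the charges are IAO charges, at B3LYP-D3(BJ)/def2-SVP. Keep your eye on the same two bonds: the saddle point has C1-C5 with a bond order of 0.76 at the transition state and C2-O7 with a bond order of 0.44. Put side by side, the bond order of C2-O7 at the transition state, 0.44, is smaller than that of C1-C5, 0.76. C1-C5 stands at 16% of its change in bond order at the transition state, and C2-O7 stands at 47% of its change in bond order. The two breaking bonds have made 31% of their change in bond order on average. For the place of this point along the path, the blind forecast that the transition state would be early holds: this is an early transition state. The path has a single stage, and along the path C1-C5 lags behind C2-O7. Look next at the motion along the imaginary mode: C1-C5 makes up 19% of the stretching of the two breaking bonds in the imaginary mode, and C2-O7 makes up 81% of the stretching of the two breaking bonds in the imaginary mode.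

The rest of the molecule belongs here too. The two double bonds of the six-membered ring stand at C11-C8 with a bond order of 1.80 at the transition state and C3-C4 with a bond order of 1.71. The single bonds drawn at C2 have C8-C2 with a bond order of 1.07 and C2-C4 with a bond order of 1.07. Those drawn at C1 have C1-C11 with a bond order of 1.05 and C1-C3 with a bond order of 1.03. Inside the bridge stands O7-C5 with a bond order of 1.32.

That leaves the energies. What follows is electronic energy with zero-point energy at ωB97M-V/def2-TZVP on geometries from B3LYP-D3(BJ)/def2-SVP in the gas phase, with each barrier counted from the minimum at the reactant end of the path, wherever nothing else is named. From one end of the step to the other comes a -48.4 kcal/mol reaction energy in electronic energy with zero-point energy between the minima at the two ends of the path at ωB97M-V/def2-TZVP//B3LYP-D3(BJ)/def2-SVP in the gas phase. For the climb to the saddle point, the calculation gives an 8.9 kcal/mol barrier in electronic energy with zero-point energy above the minimum at the reactant end of the path at ωB97M-V/def2-TZVP//B3LYP-D3(BJ)/def2-SVP in the gas phase. The blind forecast of 24.0 kcal/mol for the barrier in electronic energy with zero-point energy above the minimum at the reactant end of the path at ωB97M-V/def2-TZVP//B3LYP-D3(BJ)/def2-SVP in the gas phase lies 15.1 kcal/mol over the calculated value.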